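A: Start from the drawing, `Brc1ccc([C:2]([CH2:5][O:9][CH:4]=[CH2:1])=[CH2:7])cc1`. C2 carries the bromophenyl ring, the methylene C7 by a double bond, and the methylene C5. C5 is bound to O9, and O9 sits on the vinyl group made of C4 and C1.
B: That gives a chain of six atoms running from C1 to C7. What has to change to reach `[CH2:5]=[C:2]([CH2:7][CH2:1][CH:4]=[O:9])c1ccc(Br)cc1`?
A: C1-C7 forms and O9-C5 breaks. C4-O9 rises to a double bond and C5-C2 rises to a double bond. C1-C4 drops to a single bond and C2-C7 drops to a single bond.
B: And the shape at the saddle point?
A: The reacting atoms form a ring of six atoms, a boat.
B: How high is it, and counted how?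
A: The convention comes before any number: barriers are counted from the reactant at its lowest located minimum; unless something else is named they are given in electronic energy, in the gas phase, at ωB97M-V/def2-TZVP//B3LYP-D3(BJ)/def2-SVP. The saddle point then stands at a barrier of 34.8 kcal/mol in electronic energy above the reactant at its lowest located minimum at ωB97M-V/def2-TZVP//B3LYP-D3(BJ)/def2-SVP in the gas phase.
B: What does zero-point energy do to it?
A: With it the calculation has a barrier of 33.3 kcal/mol in electronic energy with zero-point energy above the reactant at its lowest located minimum at ωB97M-V/def2-TZVP//B3LYP-D3(BJ)/def2-SVP in the gas phase.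
B: Next kind, the enthalpy?
A: That comes out as a barrier of 33.0 kcal/mol in enthalpy above the reactant at its lowest located minimum at ωB97M-V/def2-TZVP//B3LYP-D3(BJ)/def2-SVP in the gas phase.
B: And the harmonic free energy?
A: There we find a barrier of 34.4 kcal/mol in free energy (harmonic, 1 atm) above the reactant at its lowest located minimum at ωB97M-V/def2-TZVP//B3LYP-D3(BJ)/def2-SVP in the gas phase. As a shift, going from electronic energy to free energy (harmonic, 1 atm) at B3LYP-D3(BJ)/def2-SVP in the gas phase moves the barrier, counted from the reactant at its lowest located minimum, by 0.4 kcal/mol, which counts as about the same.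
B: Remind me what the treatment after Grimme changes.
A: Each vibration's entropy is placed between that of a harmonic oscillator and that of a free rotor, closer to the rotor the softer the vibration, while zero-point energy and enthalpy stay harmonic.
B: What is the barrier with that treatment?
A: Computed that way, it is a barrier of 33.9 kcal/mol in free energy (low modes after Grimme, 1 atm) above the reactant at its lowest located minimum at ωB97M-V/def2-TZVP//B3LYP-D3(BJ)/def2-SVP in the gas phase.
B: And at the other standard state?
A: The same saddle point has a barrier of 33.9 kcal/mol in free energy (low modes after Grimme, 1 M) above the reactant at its lowest located minimum at ωB97M-V/def2-TZVP//B3LYP-D3(BJ)/def2-SVP in the gas phase.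
B: Now other levels on the same geometries?
A: Side by side: keeping the structures of the saddle point and of the minima on both sides as B3LYP-D3(BJ)/def2-SVP gave them, the barrier in electronic energy above the reactant at its lowest located minimum in the gas phase is 29.4 kcal/mol at B3LYP-D3(BJ)/def2-SVP, 35.9 kcal/mol at M06-2X/6-31G(d), 31.0 kcal/mol at PBE0-D3(BJ)/def2-TZVP, 36.2 kcal/mol at ωB97X-D/def2-SVP and 34.8 kcal/mol at ωB97M-V/def2-TZVP.
B: As shifts against the geometry's own level?
A: Going from B3LYP-D3(BJ)/def2-SVP to PBE0-D3(BJ)/def2-TZVP//B3LYP-D3(BJ)/def2-SVP, in electronic energy in the gas phase, raises the barrier, counted from the reactant at its lowest located minimum, by 1.6 kcal/mol. Going from B3LYP-D3(BJ)/def2-SVP to M06-2X/6-31G(d)//B3LYP-D3(BJ)/def2-SVP, in electronic energy in the gas phase, raises the barrier, counted from the reactant at its lowest located minimum, by 6.5 kcal/mol. Going from B3LYP-D3(BJ)/def2-SVP to ωB97X-D/def2-SVP//B3LYP-D3(BJ)/def2-SVP, in electronic energy in the gas phase, raises the barrier, counted from the reactant at its lowest located minimum, by 6.8 kcal/mol.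
B: What of the continuum models of toluene?
A: Going from the gas phase to a conductor-like polarizable continuum model of toluene at B3LYP-D3(BJ)/def2-SVP, in electronic energy, moves the barrier, counted from the reactant at its lowest located minimum, by 0.4 kcal/mol, which counts as about the same, and going from the gas phase to the SMD (solvation model based on density) continuum model of toluene at B3LYP-D3(BJ)/def2-SVP, in electronic energy, moves the barrier, counted from the reactant at its lowest located minimum, by 0.9 kcal/mol, which counts as about the same.
B: And acetonitrile?
A: Going from the gas phase to a conductor-like polarizable continuum model of acetonitrile at B3LYP-D3(BJ)/def2-SVP, in electronic energy, moves the barrier, counted from the reactant at its lowest located minimum, by 0.7 kcal/mol, which counts as about the same, and going from the gas phase to the SMD (solvation model based on density) continuum model of acetonitrile at B3LYP-D3(BJ)/def2-SVP, in electronic energy, moves the barrier, counted from the reactant at its lowest located minimum, by 0.9 kcal/mol, which counts as about the same.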